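`[c:3]1cc(cc(c1N(C(=O)Nc1cc(ccc1)C#N)C[CH:8]=[CH2:2])CN1CCC(CC1)Cc1ccc(F)cc1)C(OC)=O`

We have one bond to make here, C2-C3, and none to break outright, while C2-C8 becomes a single bond: `[c:3]1cc(cc(c1N(C(=O)Nc1cc(ccc1)C#N)C[CH:8]=[CH2:2])CN1CCC(CC1)Cc1ccc(F)cc1)C(OC)=O>>c1c(c[c:3]2[CH2:2][CH:8]CN(c2c1CN1CCC(Cc2ccc(F)cc2)CC1)C(Nc1cccc(c1)C#N)=O)C(OC)=O`. Let us read the left side of the board. C3 is a carbon of the benzene ring, it carries the unpaired electron, and it has no hydrogen drawn on it. Its neighbour in the ring bears a nitrogen, and that nitrogen holds two further groups: the urea carbonyl, with the cyanophenyl ring beyond it, and the allyl chain. Along that chain we meet a methylene, then C8, then the terminal C2, with the double bond between C8 and C2. On the right side of the board, C2 is a methylene in the new ring, and C8 carries one hydrogen and the unpaired electron. This is a six-membered ring closure by an aryl radical onto an allyl group. The ester group stands para to the nitrogen and the piperidinylmethyl group stands ortho to it; neither is bonded to C2, C3 or C8.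

Now our questions. How close do C2 and C3 come at the saddle point? And what has happened to C2-C8 there? In the reactant we read a C2-C8 distance of 1.32 Å in the path's first minimum. The computed saddle-point structure has C2-C3 of length 2.33 Å at the saddle point and a C2-C8 distance of 1.35 Å in the transition structure. For comparison, the closed ring has a C2-C3 separation of 1.51 Å at the product end of the path and a C2-C8 distance of 1.49 Å at the end of the path.

For the energies, gas-phase free energy (low modes after Grimme, 298 K, 1 atm) is meant, measured from the starting minimum. Both energies and geometries were taken from OrbMol v2, a neural network potential. How high is the climb to this saddle point? The calculation shows a barrier of 5.0 kcal/mol. And where does the whole step come out? For the step as drawn we have a reaction energy that comes to -38.2 kcal/mol from one end of the path to the other. One starting conformer lies behind the barrier. The potential approximates ωB97M-V with def2-TZVPD.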